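In `N#C[C:2]#[N+:5][O-:6].COC(=O)[C:4](SC)=[CH2:3]>>COC(=O)[C@@:4]1(SC)[C:2](C#N)=[N:5][O:6][CH2:3]1` the bonds to be made are C2-C4 and O6-C3. As drawn, from left to right, this step is a 1,3-dipolar cycloaddition of a nitrile oxide to an alkene. The nitrile oxide `N#C[C:2]#[N+:5][O-:6]` carries a cyano group on C2, and C2 is joined by a triple bond to N5; N5 bears a formal positive charge and is bonded to O6, which bears a formal negative charge. The alkene `[CH2:3]=[C:4](SC)C(=O)OC` has its double bond between C4 and C3. C3 is a methylene end with two hydrogens, and C4 carries a methylthio group, attached through sulfur, and a methyl ester group, attached through its carbonyl carbon. The new bond C2-C4 joins the cyano-bearing carbon to the alkene carbon with both substituents, and the new bond O6-C3 joins the oxygen to the methylene end. C4-C3 drops to a single bond and C2-N5 drops to a double bond. The product `COC(=O)[C@:4]1(SC)[CH2:3][O:6][N:5]=[C:2]1C#N` has a five-membered ring of O6, N5, C2, C4 and C3, with no formal charge on N5 or O6. C4, bonded to four different groups, is a stereocentre, and the product is drawn as one enantiomer. A solvent model enters by single points alone, on the geometries optimised in the gas phase; all barriers rest on electronic energies from B3LYP-D3(BJ)/def2-SVP; the zero of every barrier is the separated molecules. The barrier of this step is 9.7 kcal/mol in the gas phase, 11.2 kcal/mol in a conductor-like polarizable continuum model of acetonitrile; the shift with the change of medium is +1.5 kcal/mol. Among the steps counted for the class, 1,540 in all, the median of the shifts is +1.6 kcal/mol, and +0.8 kcal/mol to +3.0 kcal/mol is the span of eight in ten; this step is one of the counted; it lies within that span. With a further step of the class in view, its barrier in the gas phase plus 1.6 kcal/mol stands for the one in the conductor-like model of acetonitrile, the margin being 1.4 kcal/mol (so far does the span reach from its median); what the margin covers is the shift's spread among the counted steps, not a model's error; at 1.4 kcal/mol the margin is over half of the median's 1.6 kcal/mol: the rule says which way the barrier shifts rather than how far. Worked through for this step, 9.7 kcal/mol plus 1.6 kcal/mol equals 11.3 kcal/mol, and the calculation in the conductor-like model of acetonitrile has 11.2 kcal/mol, so that 0.1 kcal/mol lies between the two, inside the margin; had nothing been added, 1.5 kcal/mol would lie between the two.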